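`C[Se:1]C.C[C:8](=[O:5])[O:7][OH:2]`

Two small molecules face each other, and the drawing tells most of the story. On one side, Se1 carries two methyl groups and nothing else. On the other, O2 holds H2 and is joined to O7; O7 sits on C8, and C8 also bears a methyl group and the carbonyl oxygen O5. Drawn out, the step is `C[Se:1]C.C[C:8](=[O:5])[O:7][OH:2]>>C[Se:1](C)=[O:2].C[C:8]([OH:5])=[O:7]`.

The step drawn here, read from left to right, is an oxidation of a selenide to the selenoxide by a peracid.

Reading across the arrow, the Se1-O2 bond and the H2-O5 bond form, while the O2-H2 bond and the O2-O7 bond break. In the drawn product, O7 is the carbonyl oxygen on C8 and O5 is the hydroxyl oxygen.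

The forecaster reasoned that the peroxide bond was weak and that selenium was a strong nucleophile toward oxygen. The forecaster argued that the departing fragment would be a good leaving group because the proton shift would neutralise its charge. From the structures one would expect a low barrier.

Now for a figure on the climb. Barriers are counted from the separated molecules; unless something else is named they are given in electronic energy, in the gas phase, at ωB97M-V/def2-TZVP//B3LYP-D3(BJ)/def2-SVP. The calculation gives a barrier of 13.3 kcal/mol in electronic energy above the separated molecules at ωB97M-V/def2-TZVP//B3LYP-D3(BJ)/def2-SVP in the gas phase. The blind forecast of 9.0 kcal/mol for the barrier in electronic energy above the separated molecules at ωB97M-V/def2-TZVP//B3LYP-D3(BJ)/def2-SVP in the gas phase came out 4.3 kcal/mol too low.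

The separated molecules are one possible zero. The minimum at the reactant end of the path is another, the complex of the two partners. Counted from there, the same saddle point comes out with a barrier of 18.3 kcal/mol in electronic energy above the complex of the two partners at ωB97M-V/def2-TZVP//B3LYP-D3(BJ)/def2-SVP in the gas phase. Counted from the complex of the two partners the barrier in electronic energy at B3LYP-D3(BJ)/def2-SVP in the gas phase is 8.0 kcal/mol higher than counted from the separated molecules. The depth of the complex is no sharp number here: in a double-zeta basis close partners borrow each other's basis functions, and that lowers both the complex and the transition state by a few kcal/mol against the separated molecules.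

Next comes the level of theory, with the structures left untouched. Side by side, with the saddle point and the minima on both sides kept as optimised at B3LYP-D3(BJ)/def2-SVP, the barrier in electronic energy above the separated molecules in the gas phase comes to 2.5 kcal/mol at B3LYP-D3(BJ)/def2-SVP, 2.2 kcal/mol at B3LYP-D3(BJ)/def2-TZVP, 6.2 kcal/mol at PBE0-D3(BJ)/def2-SVP and 13.3 kcal/mol at ωB97M-V/def2-TZVP. Taking the first change on its own, in electronic energy in the gas phase, the change from B3LYP-D3(BJ)/def2-SVP to B3LYP-D3(BJ)/def2-TZVP//B3LYP-D3(BJ)/def2-SVP moves the barrier, counted from the separated molecules, by 0.3 kcal/mol, which counts as about the same. For the second, in electronic energy in the gas phase, the change from B3LYP-D3(BJ)/def2-SVP to PBE0-D3(BJ)/def2-SVP//B3LYP-D3(BJ)/def2-SVP raises the barrier, counted from the separated molecules, by 3.7 kcal/mol.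

What remains is where the step leads. The forecaster reasoned that a weak peroxide bond would be traded for a strong selenium-oxygen bond, so the reaction energy should be strongly negative.

The two sides show a reaction energy in electronic energy between the separate, relaxed molecules of the two sides at ωB97M-V/def2-TZVP//B3LYP-D3(BJ)/def2-SVP in the gas phase that comes to -29.9 kcal/mol. The blind forecast of -62.0 kcal/mol for the reaction energy in electronic energy between the separate, relaxed molecules of the two sides at ωB97M-V/def2-TZVP//B3LYP-D3(BJ)/def2-SVP in the gas phase came out 32.1 kcal/mol too low. The path has a reaction energy in electronic energy between the minima at the two ends of the path at ωB97M-V/def2-TZVP//B3LYP-D3(BJ)/def2-SVP in the gas phase that comes to -43.1 kcal/mol. The same path also carries a reaction energy in electronic energy between the minima at the two ends of the path at B3LYP-D3(BJ)/def2-SVP in the gas phase that comes to -40.0 kcal/mol.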